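Start with the groups at the reacting atoms, as drawn in `COC[C:8]([C-:5](S(C)(=O)=O)[N+:7](C)=[CH2:3])=[O:9]>>COC[C:8]1=[C:5](S(C)(=O)=O)[N:7](C)[CH2:3][O:9]1`. As drawn, from left to right, this step is a ring closure of an acyl azomethine ylide to a 4-oxazoline. Left side, my notes: an open-chain molecule with two formal charges, one negative and one positive, on neighbouring atoms. C5 holds the negative charge and has three partners: the methylsulfonyl group, N7 and C8. N7 holds the positive charge, carries a methyl group and is double-bonded to C3, a methylene end with two hydrogens. C8 is a carbonyl carbon, with O9 as its oxygen and a methoxymethyl group as its other substituent. Right side, `COC[C:8]1=[C:5](S(C)(=O)=O)[N:7](C)[CH2:3][O:9]1`: a neutral molecule with a five-membered ring. In that ring O9 stands between C3 and C8, and N7 stands between C3 and C5. The one new bond is C3-O9, which closes the ring. Nothing breaks outright as drawn. N7-C3 drops to a single bond. C8-O9 drops to a single bond as well. C5-C8 rises to a double bond, and this double bond lies inside the ring, with the methylsulfonyl group on C5 and the methoxymethyl group on C8. Each reaction energy is taken between the reactant and the product, each at its lowest located minimum; the energies are electronic, in the gas phase; the geometries come from B3LYP-D3(BJ)/def2-SVP and stay the same at both levels. This step's reaction energy is -12.9 kcal/mol at M06-2X/def2-TZVP and -13.6 kcal/mol at ωB97M-V/def2-TZVP: the reaction energy shifts by -0.7 kcal/mol. In this class, with 55 steps counted, the same change of level shifts the reaction energy by -1.2 kcal/mol in the median, by -1.5 kcal/mol to -0.7 kcal/mol in eight of ten; this step, one of those counted, lies at the upper end of that span. Given a further step of the class, the reaction energy at ωB97M-V/def2-TZVP is estimated as the one at M06-2X/def2-TZVP less 1.2 kcal/mol, give or take 0.5 kcal/mol (how far that span reaches from its median); it is the shift's spread that the margin measures: how near either level comes to the true value is another matter. Worked on this step, -12.9 kcal/mol less 1.2 kcal/mol makes -14.1 kcal/mol, against -13.6 kcal/mol at ωB97M-V/def2-TZVP; the difference, 0.5 kcal/mol, is inside the margin; if the 1.2 kcal/mol is left out, the gap comes to 0.7 kcal/mol.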